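`CC(C)/[CH:2]=[S+:1]/[O-:8].C[C:6]#[C:9]c1ncco1`

Which quantity moves from member to member along with the barrier, when only the group on C9 of an alkyne changes in a reaction that closes a ring? All six members join the same partner, `CC(C)/[CH:2]=[S+:1]/[O-:8]`, to an alkyne whose C6 carries a methyl group; the oxazol-2-yl case is drawn as `CC(C)/[CH:2]=[S+:1]/[O-:8].C[C:6]#[C:9]c1ncco1>>CC(C)[C@H:2]1[S:1][O:8][C:6](C)=[C:9]1c1ncco1`. Two bonds form, C2-C9 and O8-C6. C2-S1 drops to a single bond. In each drawn product, C9 and C6 are joined by a double bond, S1 links C2 to O8, and the isopropyl group stands on C2. At the transition state, the reacting atoms form a ring of five atoms.

The difference between the members sits directly on a reacting atom: the varied group is attached to C9, the alkyne carbon that bonds to C2. C6, the carbon that bonds to O8, carries the same methyl group throughout. Two members have open chains on C9. In the propyl member, `C[C:6]#[C:9]CCC`, the attached atom is a methylene carbon; in the isopropyl member, `C[C:6]#[C:9]C(C)C`, it is a carbon bearing two methyl groups. The other four have a ring carbon attached to C9. Two of these rings have five atoms: in the oxazol-2-yl member, `CC#Cc1ncco1`, the attached carbon lies between the ring nitrogen and the ring oxygen, and in the 2-furyl member, `CC#Cc1ccco1`, it stands beside the ring oxygen. Two have six atoms: in the 2-pyridyl member, `CC#Cc1ccccn1`, the attached carbon stands beside the ring nitrogen, and in the 3-pyridyl member, `CC#Cc1cccnc1`, one carbon separates it from that nitrogen.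

How high is the climb for each of these groups? For all the energies that come now, unless something else is named, an energy here is an electronic energy at ωB97M-V/def2-TZVP on geometries from B3LYP-D3(BJ)/def2-SVP in the gas phase, and a barrier is counted from the complex of the two partners. Set side by side, the barrier in electronic energy above the complex of the two partners at ωB97M-V/def2-TZVP//B3LYP-D3(BJ)/def2-SVP in the gas phase for the propyl member, 27.0 kcal/mol, is higher than that for the oxazol-2-yl member, 24.9 kcal/mol. In a second pair, the barrier in electronic energy above the complex of the two partners at ωB97M-V/def2-TZVP//B3LYP-D3(BJ)/def2-SVP in the gas phase for the 2-furyl member, 27.2 kcal/mol, and that for the 3-pyridyl member, 27.6 kcal/mol, are about the same. A third pair completes the six: the barrier in electronic energy above the complex of the two partners at ωB97M-V/def2-TZVP//B3LYP-D3(BJ)/def2-SVP in the gas phase for the isopropyl member, 26.5 kcal/mol, and that for the 2-pyridyl member, 25.5 kcal/mol, are about the same. The six barriers cover a range of 2.7 kcal/mol between the lowest and the highest value of the barrier in electronic energy above the complex of the two partners at ωB97M-V/def2-TZVP//B3LYP-D3(BJ)/def2-SVP in the gas phase in the series.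

What happens at the saddle point itself, and how far have the bonds come there? By bond order is meant the Wiberg bond order in the IAO basis, by charge the IAO charge, at B3LYP-D3(BJ)/def2-SVP. The transition state is early in all six members. On average the two forming bonds stand at 29% of their change in bond order at the transition state of the oxazol-2-yl member, and on average the two forming bonds stand at 31% of their change in bond order at the transition state of the 3-pyridyl member.

How evenly do the two forming bonds share that progress? In rising order of the synchronicity at the transition state: the isopropyl member, 0.85, and the propyl member, 0.85, about the same; the 2-pyridyl member, 0.98, and the 3-pyridyl member, 0.98, and the oxazol-2-yl member, 0.99, and the 2-furyl member, 1.00, about the same. Among the ring groups, C2-C9 and O8-C6 are about equally far along at the transition state of the oxazol-2-yl member, and O8-C6 and C2-C9 are about equally far along at the transition state of the 3-pyridyl member.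

Charge comes next, on the two alkyne carbons, with the members as the contrast. For the carbon that bears the varied group, in rising order of the charge on C9 at the transition state: the oxazol-2-yl member, -0.17 e; the 2-furyl member, -0.13 e, and the 2-pyridyl member, -0.12 e, and the 3-pyridyl member, -0.12 e, and the isopropyl member, -0.11 e, and the propyl member, -0.11 e, about the same. For the carbon that bears the methyl group, in rising order of the charge on C6 at the transition state: the isopropyl member, 0.04 e, and the propyl member, 0.04 e, about the same; the 2-pyridyl member, 0.08 e, and the 3-pyridyl member, 0.08 e, and the 2-furyl member, 0.09 e, and the oxazol-2-yl member, 0.10 e, about the same.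

And the O8-C6 distance at the transition state? Three of the optimised structures have an O8-C6 distance of 2.07 Å at the transition state of the oxazol-2-yl member, an O8-C6 distance of 2.06 Å at the transition state of the 2-furyl member and an O8-C6 distance of 2.08 Å at the transition state of the 2-pyridyl member. The other three have an O8-C6 distance of 2.04 Å at the transition state of the 3-pyridyl member, an O8-C6 distance of 2.20 Å at the transition state of the propyl member and an O8-C6 distance of 2.20 Å at the transition state of the isopropyl member.
Among the six members, in three of the five pairs that differ in both, the lower barrier in electronic energy above the complex of the two partners at ωB97M-V/def2-TZVP//B3LYP-D3(BJ)/def2-SVP in the gas phase goes with the shorter O8-C6 distance at the transition state, in the other two with the longer: the two do not go one way together; in three further pairs the barrier differs though that distance does not.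

Now the reaction energies, taken between the two ends of each path. In rising order of the reaction energy in electronic energy between the minima at the two ends of the path at ωB97M-V/def2-TZVP//B3LYP-D3(BJ)/def2-SVP in the gas phase: the oxazol-2-yl member, -52.2 kcal/mol; the 2-pyridyl member, -48.6 kcal/mol, and the 2-furyl member, -47.7 kcal/mol, about the same; the isopropyl member, -46.1 kcal/mol, and the 3-pyridyl member, -45.6 kcal/mol, and the propyl member, -45.1 kcal/mol, about the same. Does the reaction energy go along with the barrier here? Among the six members, in every pair that differs in both, the lower barrier in electronic energy above the complex of the two partners at ωB97M-V/def2-TZVP//B3LYP-D3(BJ)/def2-SVP in the gas phase goes with the lower reaction energy between the minima at the two ends of the path; in two further pairs the barrier differs though the reaction energy does not.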